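`N#CC[C:1]1([F:6])[N:9]=[N:3]1>>N#CC[C:1][F:6].[N:9]#[N:3]`

`F[C:1]1(CC2CCCC2)[N:9]=[N:3]1>>F[C:1]CC1CCCC1.[N:9]#[N:3]`

One class holds both reactions shown: taken from left to right as drawn, either one is a loss of dinitrogen from a diazirine to a carbene.

Both the cyano member and the cyclopentyl member have one molecule on the left-hand side: a three-membered ring of C1, N9 and N3. The ring carbon C1 carries two substituents, the fluorine atom F6 and a methylene carbon. Each right-hand side holds two separate molecules. One is dinitrogen, made up of N9 and N3. The other is the carbene, in which C1 has two bonds, one to F6 and one to the methylene carbon. The bonds that are gone are C1-N9 and C1-N3, and the ring is gone with them. N9-N3 is drawn as a double bond on the left-hand side and as a triple bond on the right-hand side; this triple bond is what the right-hand side has and the left-hand side has not. The one group changed from member to member is the substituent on the methylene carbon: a cyano group in the cyano member, a cyclopentyl ring in the cyclopentyl member. On both sides of each reaction this group sits further off from the atoms whose bonds change, with the methylene carbon between it and C1.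

In the solvent model no structure is relaxed again: reactants and products stand as optimised in the gas phase; for both members the reaction energy is taken between the separate, relaxed molecules of the two sides, right-hand side less left-hand side; lower means more negative or less positive, and a lower member is named only where the two differ by more than 1.0 kcal/mol; the four reaction energies are electronic energies, computed at B3LYP-D3(BJ)/def2-SVP. The cyano member's reaction energy in the gas phase amounts to 12.1 kcal/mol, the cyclopentyl member's to 14.3 kcal/mol: a difference of 2.2 kcal/mol, and the cyano member lies lower. Taken in a conductor-like polarizable continuum model of toluene, the reaction energy is 11.2 kcal/mol in the cyano member's case and 13.4 kcal/mol in the cyclopentyl member's: a difference of 2.2 kcal/mol, and the cyano member lies lower. Run the cyclopentyl member's reaction forwards and the cyano member's backwards, on paper: the energy of that exchange is the cyclopentyl member's reaction energy less the cyano member's. The shifts from the gas phase to the conductor-like model of toluene are -0.9 kcal/mol (the cyano member) and -0.9 kcal/mol (the cyclopentyl member): the difference stays at +2.2 kcal/mol, the same to the tenth. Within the class (75 counted pairs from 57 reactions), one reaction energy shifts by 0.9 kcal/mol and a pair's difference by 0.1 kcal/mol (median sizes); in eight pairs out of ten the difference changes by 0.3 kcal/mol at most; of 55 pairs with a lower member in the gas phase, that member is still the lower in the conductor-like model of toluene in 54, the other one in none, and the call is too close in 1; this pair was itself counted for the class. Looking ahead to the next pair of this class, the difference in the gas phase serves as the estimate in the conductor-like model of toluene, to within 0.3 kcal/mol eight times out of ten; the ranking is kept in 54 of 55 ranked pairs; single reaction energies are shifted at least twice as much, 0.9 kcal/mol against 0.1 kcal/mol in the median; agreement between the two settings is counted; the accuracy of the continuum model is a separate matter. In this pair the difference is the same to the tenth at both settings, within the rule's 0.3 kcal/mol; in the gas phase as in the conductor-like model of toluene, the lower reaction energy belongs to the cyano member.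

How often such an estimate holds was counted on some computed cases of the class; for further cases it may hold less often.

On the same geometries the more reliable ωB97M-V/def2-TZVP gives gas-phase reaction energies of +5.9 kcal/mol for the cyano member and +7.9 kcal/mol for the cyclopentyl member.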